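What does the barrier of this step come to in two kinds of calculation, and what should I allow for on a next step of its kind?

Look at the groups in the drawing, `C/[C:8](=[CH:9]/[CH:5]=O)[NH:6]O>>C[C:8]#[CH:9].O=[CH:5][NH:6]O`: C8 carries a methyl group and a hydroxyamino group, attached through N6, and its double-bond partner C9 carries one hydrogen and the formyl carbon C5. In this step, as in every member of its class, a carbon-nitrogen bond forms, a carbon-carbon bond breaks, a carbon-nitrogen bond breaks and a carbon-carbon double bond becomes a triple bond; the members are steps that start from one molecule, all from a public data set and recomputed here. The class takes in which changing bonds share an atom and leaves out all else in a structure; in size the members go up to 10 non-hydrogen atoms.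

The reactant is a single open-chain aldehyde, and its carbon chain runs from the methyl group through C8 and C9 to C5. N6 bears one hydrogen and the hydroxyl group, and as drawn it is bonded to C8 alone among the carbons. C5 bears one hydrogen and the aldehyde oxygen. In the step, N6-C5 forms, C5-C9 breaks and N6-C8 breaks. At the saddle point, the reacting atoms N6, C5, C9 and C8 form a ring of four atoms. Two molecules come out. One is a formamide whose nitrogen carries a hydroxyl group, with C5 now bonded to N6 in place of C9. The other is propyne, in which C8-C9 is a triple bond, with the methyl group on C8 and a hydrogen on C9.

Barriers from the minimum at the reactant end of the path, in electronic energy, in the gas phase, on geometries optimised at B3LYP-D3(BJ)/def2-SVP. This step's barrier is 87.4 kcal/mol at B3LYP-D3(BJ)/def2-SVP and 81.8 kcal/mol at ωB97M-V/def2-TZVP: it moves by -5.6 kcal/mol. In its class, 56 steps computed alike, the same change comes to +0.5 kcal/mol in the median and to between -3.4 kcal/mol and +5.5 kcal/mol in eight of ten: this step lies under the lower end of that span. The class's median move is small, +0.5 kcal/mol, so it is the allowance that counts; take the barrier at B3LYP-D3(BJ)/def2-SVP of a next step computed alike and add the median of its class; the barrier at ωB97M-V/def2-TZVP should lie within 5.0 kcal/mol of that: it held in eight of ten or more of these steps. If nothing is added, this step's barrier at B3LYP-D3(BJ)/def2-SVP is 5.6 kcal/mol off the one at ωB97M-V/def2-TZVP; once the median is added the distance is 6.1 kcal/mol (the sum: 87.9 kcal/mol): outside the allowance; for this one step adding the median widens the miss. This step is itself among the 56 steps counted.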